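`O=[C:2]([CH:8]=[N+:9]=[N-:5])[CH2:3]C1OCCO1>>[N:5]#[N:9].O=[C:2]=[CH:8][CH2:3]C1OCCO1`

`O=[C:2]([CH:8]=[N+:9]=[N-:5])[CH2:3]F>>[N:5]#[N:9].O=[C:2]=[CH:8][CH2:3]F`

The two reactions drawn here belong to one class: read from left to right, each is a Wolff rearrangement.

The 1,3-dioxolan-2-yl member and the fluoro member share one reacting core: a ketone whose carbonyl carbon C2 is bonded on one side to the diazo carbon C8 and on the other to the methylene carbon C3. C8 carries one hydrogen and the diazo unit, with N9 bonded to C8 and N5 at the end of the chain. In both members, one bond forms and two break as drawn. C3-C8 forms, C3-C2 breaks and C8-N9 breaks, while C2-C8 rises to a double bond and N5-N9 to a triple bond. N9 and N5 leave as dinitrogen. The other product is a ketene, with C3 bonded to C8. The one group that differs sits directly on C3, an atom that gains one bond and loses another in this step. In the 1,3-dioxolan-2-yl member, that group is a saturated ring joined to C3 through its carbon between the two oxygens. This ring has five atoms: three carbons and two oxygens. In the fluoro member, the group is a single fluorine atom. Each group stays on C3 in the ketene, next to C8.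

Each structure is the one optimised in the gas phase, with the solvent model added by a single-point calculation; the numbers compared are electronic energies at B3LYP-D3(BJ)/def2-SVP; a barrier means, for both members, the height above the reactant at its lowest located minimum; gaps of 1.0 kcal/mol or less are left uncalled.

In the gas phase, the 1,3-dioxolan-2-yl member has a barrier of 44.4 kcal/mol and the fluoro member one of 46.9 kcal/mol; between the two lies a gap of 2.5 kcal/mol, the 1,3-dioxolan-2-yl member being the lower.

In a conductor-like polarizable continuum model of toluene the barrier is 44.2 kcal/mol for the 1,3-dioxolan-2-yl member and 46.4 kcal/mol for the fluoro member, a gap of 2.2 kcal/mol with the 1,3-dioxolan-2-yl member as the lower.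

The 1,3-dioxolan-2-yl member's barrier moves by -0.2 kcal/mol from the gas phase to the conductor-like model of toluene, the fluoro member's by -0.5 kcal/mol; the gap, the fluoro member's barrier less the 1,3-dioxolan-2-yl member's, goes from +2.5 kcal/mol to +2.2 kcal/mol: a move of 0.3 kcal/mol.

Over 65 counted pairs, made of 69 reactions of this class, a single barrier moves by a median of 0.3 kcal/mol, the gap of a pair by a median of 0.2 kcal/mol, signs left aside; eight of ten gaps stay within 0.3 kcal/mol; the order that is called in the gas phase, in 24 pairs, stands in the conductor-like model of toluene in 23, is turned round in none and is too close to call in 1; this pair is one of those counted.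

Turning to a further pair of the class, carry the gap over from the gas phase to the conductor-like model of toluene unchanged and allow 0.3 kcal/mol, which covers eight cases of ten; a single barrier moves further, though by less than twice as much: 0.3 kcal/mol in the median against 0.2 kcal/mol; these numbers are on the change of medium alone, not on how true the continuum model is.

Worked on this pair: a move of 0.3 kcal/mol, within the allowance of 0.3 kcal/mol; and the order stands: the lower barrier is the 1,3-dioxolan-2-yl member's in the gas phase and in the conductor-like model of toluene.

How often such an estimate holds was counted on some computed cases of the class; for further cases it may hold less often.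

The gas-phase barriers are better taken from ωB97M-V/def2-TZVP, which on the same geometries gives 32.4 kcal/mol for the 1,3-dioxolan-2-yl member and 36.7 kcal/mol for the fluoro member.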